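`CCC(=O)[C:4]1=[CH:2][CH2:7][C:6](=[O:3])[C@@H:9]1C>>CCC(=O)/[C:4]([CH:2]=[CH2:7])=[CH:9]\C.[C-:6]#[O+:3]`

`CC[C:4]1=[CH:2][CH2:7][C:6](=[O:3])[C@@H:9]1C>>CC/[C:4]([CH:2]=[CH2:7])=[CH:9]\C.[C-:6]#[O+:3]`

Taken from left to right as drawn, the one reaction is a cheletropic loss of carbon monoxide from a cyclic ketone to a diene and so is the other.

In both the propanoyl member and the ethyl member, the left-hand side is one molecule built on a five-membered carbon ring, with C4, C2, C7, C6 and C9 in ring order, a ketone at C6 whose oxygen is O3, and a double bond between C4 and C2. The right-hand side of each member holds two molecules: an open-chain diene and carbon monoxide. The ring is gone on that side. Two bonds break, C7-C6 and C9-C6, and C6 and O3 stand on the right as carbon monoxide, in which C6-O3 is a triple bond in place of the double bond of the ketone. In the diene, C7-C2 rises to a double bond, C4-C9 rises to a double bond, and C2-C4 drops to a single bond. The one group that is changed stands on C4: a propanoyl group, bound through its carbonyl carbon, in the propanoyl member, and an ethyl group in the ethyl member. On each side the group sits directly on an atom whose bonds change: C4 is a ring atom on the left-hand side and an inner carbon of the diene on the right-hand side.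

A reaction energy is, for both members, the difference between the separate, relaxed molecules of the two sides, left-hand side subtracted from right-hand side; the four reaction energies are computed at B3LYP-D3(BJ)/def2-SVP for the gas phase; which member has the lower, that is the more negative, reaction energy is said only for differences above 1.0 kcal/mol; structures are not part of the comparison: reactants and products are those of B3LYP-D3(BJ)/def2-SVP, and so are the harmonic frequencies; in the zero-point-corrected energy each molecule's electronic energy is raised by the zero-point energy of its harmonic vibrations. In electronic energy, 33.8 kcal/mol is computed as the reaction energy of the propanoyl member, 30.0 kcal/mol as that of the ethyl member; the two differ by 3.8 kcal/mol, with the ethyl member the lower. In the zero-point-corrected energy the reaction energy of the propanoyl member is 29.4 kcal/mol and that of the ethyl member 25.9 kcal/mol; the difference comes to 3.5 kcal/mol, and the lower value belongs to the ethyl member. The difference, the ethyl member's reaction energy less the propanoyl member's, is what a formal exchange would cost or give: the ethyl member's reaction forwards together with the propanoyl member's backwards. From electronic energy to the zero-point-corrected energy, -4.4 kcal/mol is the shift of the propanoyl member's reaction energy and -4.1 kcal/mol that of the ethyl member's; the difference between the two changes by 0.3 kcal/mol, from -3.8 kcal/mol to -3.5 kcal/mol. Within the class (320 counted pairs from 264 reactions), this change of the kind of energy shifts a reaction energy by 4.1 kcal/mol and the difference within a pair by 0.1 kcal/mol, median sizes; in eight pairs out of ten the difference changes by at most 0.3 kcal/mol; 192 pairs can be ranked in electronic energy, and in the zero-point-corrected energy the ranking is unchanged in 178, reversed in none and lost, as too close, in 14; that count includes this pair. For a pair of the class that was not counted, no correction is applied: the difference in electronic energy is taken over in the zero-point-corrected energy, and eight times out of ten that misses by 0.3 kcal/mol or less; of the 192 ranked pairs the ranking survives in 178; one reaction energy alone shifts by 4.1 kcal/mol in the median, at least double the 0.1 kcal/mol of a difference; what is measured is the change of the kind of energy, not the error of the harmonic treatment. This pair: a change of 0.3 kcal/mol in the difference, within the 0.3 kcal/mol that covers eight pairs in ten; the ethyl member stays the lower member, in electronic energy and in the zero-point-corrected energy.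

How often such an estimate holds was counted on some computed cases of the class; for further cases it may hold less often.

The electronic reaction energies are better taken from ωB97M-V/def2-TZVP, which on the same geometries gives +28.9 kcal/mol for the propanoyl member and +25.8 kcal/mol for the ethyl member.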